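`C[N:1]1[C:3](=O)NC(N)[CH:2]=[CH:7]1`

Four atoms make the ring at the saddle point, the ring in which the bonds change: N1, C3, C2 and C7. I write the step down: `C[N:1]1[C:3](=O)NC(N)[CH:2]=[CH:7]1>>C/[N:1]=[CH:7]/[CH:2]1C(N)N[C:3]1=O`. I read the reactant. N1 carries the methyl group and sits in a six-membered ring, bonded to the carbonyl carbon C3 and to C7. C7 is double-bonded to C2. Now I go through the bonds. C3-C2 forms. N1-C3 breaks. N1-C7 rises to a double bond. C7-C2 drops to a single bond. In the product, N1 stands outside the ring, joined through C7 to C2.

That settles the structures. What remains is open. How high is the barrier? What is the reaction energy? How far do these numbers differ from level to level?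

I fix the geometries. The saddle point and the minima on both sides were optimised at B3LYP-D3(BJ)/def2-SVP. Every other level is a single point on those geometries. The level is B3LYP-D3(BJ)/def2-SVP in the gas phase and the energies are given in electronic energy, unless something else is named; a barrier is counted from the minimum at the reactant end of the path.

I start at the geometry's own level, which gives a 77.6 kcal/mol barrier in electronic energy above the minimum at the reactant end of the path at B3LYP-D3(BJ)/def2-SVP in the gas phase. For the whole step I have a reaction energy of 29.0 kcal/mol in electronic energy between the minima at the two ends of the path at B3LYP-D3(BJ)/def2-SVP in the gas phase.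

Next I keep the basis set and leave out the dispersion term. This single point gives a 77.1 kcal/mol barrier in electronic energy above the minimum at the reactant end of the path at B3LYP/def2-SVP//B3LYP-D3(BJ)/def2-SVP in the gas phase. For the whole step it gives a reaction energy of 27.3 kcal/mol in electronic energy between the minima at the two ends of the path at B3LYP/def2-SVP//B3LYP-D3(BJ)/def2-SVP in the gas phase. What does the dispersion term do to the barrier? At B3LYP-D3(BJ)/def2-SVP, in electronic energy, the D3(BJ) dispersion term moves the barrier, counted from the minimum at the reactant end of the path, by 0.5 kcal/mol, which counts as about the same.

A further single point remains, with another functional and another basis set. Here I get an 80.0 kcal/mol barrier in electronic energy above the minimum at the reactant end of the path at M06-2X/def2-TZVP//B3LYP-D3(BJ)/def2-SVP in the gas phase. The whole step comes to a reaction energy of 28.2 kcal/mol in electronic energy between the minima at the two ends of the path at M06-2X/def2-TZVP//B3LYP-D3(BJ)/def2-SVP in the gas phase. What is the shift against the geometry's own level? Going from B3LYP-D3(BJ)/def2-SVP to M06-2X/def2-TZVP//B3LYP-D3(BJ)/def2-SVP, in electronic energy in the gas phase, raises the barrier, counted from the minimum at the reactant end of the path, by 2.4 kcal/mol.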